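`CSc1nc([CH:1]=[O:4])co1.[RuH:5]<-1<-2<-3<-4<-56(<-[c]7(C(C)C)[cH]5[cH]4[c]1(C)[cH]3[cH]27)<-[NH2:3]CC[N]6S(=O)(C)=O`

You asked what becomes of this aldehyde beside the ruthenium complex. Start with the organic partner: carbon C1 carries a hydrogen and a double bond to oxygen O4, and it is bonded to an oxazole ring, at the ring carbon next to the ring nitrogen. A methylthio group sits on the ring carbon between the ring nitrogen and the ring oxygen. Here is the step, from the methylthio-oxazole aldehyde and a ruthenium hydride complex to the primary alcohol and a ruthenium amido complex: `CSc1nc([CH:1]=[O:4])co1.[RuH:5]<-1<-2<-3<-4<-56(<-[c]7(C(C)C)[cH]5[cH]4[c]1(C)[cH]3[cH]27)<-[NH2:3]CC[N]6S(=O)(C)=O>>CSc1nc([CH2:1][OH:4])co1.[Ru:5]1<-2<-3<-4<-5<-6(<-[cH]7[c]6(C)[cH]2[cH]3[c]5([cH]74)C(C)C)[N](CC[NH:3]1)S(=O)(C)=O`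

What happens here is the reduction of a carbonyl group by a ruthenium hydride and the amine bound beside it. In the starting complex Ru5 carries cymene and a mesylated ethylenediamine. Look at those ligands in the drawing: the cymene ring carries a methyl group and an isopropyl group, and it is held face-on. Both nitrogens of the diamine are bonded to Ru5 and make a chelate ring with it. The nitrogen with the mesyl group is the one that stays out of the action, while N3 carries H3 and a further hydrogen, and Ru5 carries H5. The neural network potential OrbMol v2 produced the structures and energies. As drawn, C1-H5 and O4-H3 form while Ru5-H5 and N3-H3 break. In the final drawing, C1-O4 is a single bond, O4 carries the former H3, and N3 keeps its further hydrogen. The oxazole ring and its methylthio group stay as they were.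

The drawing leaves some questions open. How do the partners lie against each other? How far has each hydrogen travelled at the saddle point? Do both hydrogens cross in a single passage?

Take the arrangement first. At the start and at the end the two molecules make up a single complex. In the arrangement computed, the aromatic ring on C1 faces the ring ligand of Ru5. Bond lengths at the start and the end are left out, as too few were checked.

Now the saddle point, where the real interest lies. The hydride still bridges metal and carbon at the saddle point, nearer to carbon, while the proton is on the move. For the hydride, C1-H5 comes to 1.20 Å at the saddle, and Ru5-H5 reads 1.97 Å in the transition structure. For the proton, N3-H3 is 1.15 Å at the saddle point, and O4-H3 is 1.36 Å at the saddle point. At the transition state the angle Ru5-H5-C1 comes to 149°, and the angle N3-H3-O4 is 167° at the saddle. Ru5-N3 stands at 2.09 Å at the transition state, and O4-C1 is 1.33 Å in the transition structure. A stop on the way, at an ion pair in which only the hydride has moved, is not ruled out by this method, and it would mean a second saddle point.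

Last come the energies. OrbMol v2 imitates ωB97M-V/def2-TZVPD, and a small network trained at that level on similar steps corrected the electronic energies. The electronic energies contain no zero-point energy, and a hydrogen moves in this step. The zero is the starting minimum, in gas-phase electronic energy. The path from aldehyde to alcohol crosses a saddle point 10.1 kcal/mol above the start. The barrier is counted from one conformer and arrangement of the partners, and a lower one may exist. Counted from the start, the final form is 2.5 kcal/mol lower, and the alcohol complex has a return barrier of 12.6 kcal/mol.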